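A: The forecaster could see the structures of this step, `CN[N:1]([C:7](=O)O)[CH:5]=[CH2:2]>>CN/[N:1]=[CH:5]/[CH2:2][C:7](=O)O`, along with the bonds that change, the level and the medium. It saw none of the calculated numbers.

B: What can anyone read off that drawing?

A: The carboxyl carbon C7 sits on N1 at the left and on C2 at the right. C2-C7 forms and C7-N1 breaks. C5-N1 rises to a double bond, and C2-C5 drops to a single bond. The methylamino group stays on N1 and no hydrogen moves. The reacting atoms C7, N1, C5 and C2 form a ring of four atoms at the transition state.

B: How did the forecaster get from there to a barrier?

A: The forecaster reasoned that a concerted shift of a carbon group across three atoms would be a difficult step. It reasoned that the orbital phases would fail to cooperate. It thought that polar effects would lower the climb only modestly. It expected a barrier on the order of those for forbidden carbon shifts.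

B: And the saddle point, in its view?

A: The forecaster pictured C7 almost symmetrically over N1, C5 and C2. The forecaster expected C2-C7 to be the longer of the two partial bonds. It reasoned that carbon-nitrogen bonds were shorter than carbon-carbon ones. It concluded that the transition state would be central.

B: Then to the calculation. What shape has the path?

A: The path has a single stage. What follows is electronic energy at B3LYP-D3(BJ)/def2-SVP in the gas phase wherever nothing else is named, with each barrier counted from the minimum at the reactant end of the path.

B: How high is the climb?

A: The calculation gives a barrier in electronic energy above the minimum at the reactant end of the path at B3LYP-D3(BJ)/def2-SVP in the gas phase that comes to 53.0 kcal/mol. The blind forecast of 40.0 kcal/mol for the barrier in electronic energy above the minimum at the reactant end of the path at B3LYP-D3(BJ)/def2-SVP in the gas phase lies 13.0 kcal/mol under the calculated value. The step as a whole comes with a reaction energy of -13.1 kcal/mol in electronic energy between the minima at the two ends of the path at B3LYP-D3(BJ)/def2-SVP in the gas phase.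

B: Take the forming bond next.

A: The optimised saddle point has a C2-C7 distance of 2.07 Å at the transition state. The forecast of 2.15 Å for C2-C7 is 0.08 Å longer than the calculated value and counts as a hit. The finished bond has a C2-C7 distance of 1.54 Å at the product end of the path.

B: And the bond that breaks?

A: It starts out with a C7-N1 distance of 1.42 Å at the reactant end of the path, and next comes a C7-N1 distance of 1.65 Å at the transition state. The forecast of 2.00 Å for C7-N1 is 0.35 Å longer than the calculated value.

B: What happens to the charges on the three atoms around the ring?

A: By bond order is meant the Wiberg bond order in the IAO basis, by charge the IAO charge. The migrating carbon goes from a charge of 0.58 e on C7 at the reactant end of the path to a charge of 0.53 e on C7 at the transition state. The nitrogen goes from a charge of -0.12 e on N1 at the reactant end of the path to a charge of -0.03 e on N1 at the transition state. The vinyl end goes from a charge of -0.37 e on C2 at the reactant end of the path to a charge of -0.47 e on C2 at the transition state.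

B: What do the bonds look like at the saddle point?

A: The two bonds at the migrating carbon show a bond order of 0.44 for C2-C7 and a bond order of 0.64 for C7-N1. The two bonds of the chain show a bond order of 1.54 for C5-N1 and a bond order of 1.25 for C2-C5.

B: How far has each of the first pair come?

A: C2-C7 has made 45% of its change in bond order, and C7-N1 has made 37% of its change in bond order. The two forming and breaking bonds have made 41% of their change in bond order on average. The blind forecast that the transition state would be central holds: the saddle point is central.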